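`O=[S@@:7](c1ccccc1Cl)[O:1][CH2:3][CH:4]=[CH2:5]`

Start at the sulfur. As drawn, S7 in the sulfinate carries three groups: a doubly bonded oxygen, a chlorophenyl ring and O1, which links it to the allyl chain. The chlorine sits on the ring carbon next to the one bonded to S7, and S7 is drawn as a stereocentre. The chain runs from C3, a methylene on O1, through C4, a methine, to C5, the terminal methylene of the alkene. The reaction as drawn: `O=[S@@:7](c1ccccc1Cl)[O:1][CH2:3][CH:4]=[CH2:5]>>O=[S@:7](c1ccccc1Cl)([CH2:5][CH:4]=[CH2:3])=[O:1]`. As drawn, from left to right, this step is a [2,3] rearrangement of an allyl sulfinate to an allyl sulfone. The C3-O1 bond breaks, and C5-S7 forms, so the sulfur ends up on the opposite end of the allyl chain from where the oxygen was. C5-C4 drops to a single bond, C4-C3 rises to a double bond, and O1-S7 rises to a double bond. At the saddle point, the reacting atoms form a ring of five atoms. In the product, S7 bears two doubly bonded oxygens, the aryl ring and C5, and C3 is the new terminal alkene carbon. Electronic energies in the gas phase, barriers from the reactant at its lowest located minimum; both levels on geometries from B3LYP-D3(BJ)/def2-SVP. 34.4 kcal/mol at B3LYP-D3(BJ)/def2-SVP, 35.2 kcal/mol at ωB97M-V/def2-TZVP: this step's barrier moves by +0.8 kcal/mol between the two. In its class, 38 steps computed alike, the same change comes to +0.7 kcal/mol in the median and to between -0.4 kcal/mol and +1.3 kcal/mol in eight of ten: this step lies inside that span. A median move of +0.7 kcal/mol is less than the scatter around it: the allowance counts for more than the median; the barrier at ωB97M-V/def2-TZVP of a next step computed alike is estimated by its barrier at B3LYP-D3(BJ)/def2-SVP with the class's median added, give or take 1.1 kcal/mol: in the class itself that held for eight of ten or more of the steps. 0.8 kcal/mol is this step's miss with nothing added, 0.1 kcal/mol its miss with the median added (34.4 kcal/mol gives 35.1 kcal/mol, against 35.2 kcal/mol at ωB97M-V/def2-TZVP); the second is within the allowance. This step does not belong to the 38 steps counted.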